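Look at the groups around the reacting atoms in the drawing: `CC(=O)N(C)[C@H]1C[C@H:3]2[CH:5]=[N:2][C@@H:8]1[N:9]=[N:4]2>>CC(=O)N(C)[C@H]1C[CH:3]=[CH:5][N:2]=[CH:8]1.[N:4]#[N:9]`. As drawn, from left to right, this step is a retro-Diels-Alder loss of dinitrogen from the bicyclic adduct of an azine and an alkene. What sits on C3 and C8? Each of these two bridgehead carbons carries one hydrogen. C3 has a ring methylene beside it, and C8 has beside it a ring carbon that bears the amide nitrogen, with its methyl and acetyl groups. Three bridges of two atoms each link C3 and C8. In the first, C5, which carries one hydrogen, is joined by a double bond to N2, which carries none. In the second, N4 and N9 are joined by a double bond. The third is the methylene with the amide-bearing carbon. What stands on the other side? You get two molecules. One is dinitrogen, `[N:4]#[N:9]`, made of N4 and N9. The other, `CC(=O)N(C)[C@@H]1[CH:8]=[N:2][CH:5]=[CH:3]C1`, is a six-membered ring with one nitrogen, N2. Which bonds are gone? C3-N4 breaks and N9-C8 breaks. Does any new pair of atoms become bonded? No: the remaining changes lie in bonds already drawn. N4-N9 rises to a triple bond. C3-C5 rises to a double bond, C8-N2 rises to a double bond, and N2-C5 drops to a single bond.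

One set of geometries, optimised at B3LYP-D3(BJ)/def2-SVP, serves both levels; by reaction energy is meant the difference between the separate, relaxed molecules of the two sides; the energies are electronic, in the gas phase. This step's reaction energy is -31.2 kcal/mol at B3LYP-D3(BJ)/def2-SVP and -37.1 kcal/mol at B3LYP-D3(BJ)/def2-TZVP; the shift is -5.9 kcal/mol. Over 538 counted steps of this class, the shift has its median at -5.9 kcal/mol; -6.4 kcal/mol to -5.3 kcal/mol holds eight of ten; this step is among those counted and lies inside that span. As to a further step of the class, its reaction energy at B3LYP-D3(BJ)/def2-SVP less 5.9 kcal/mol stands for the one at B3LYP-D3(BJ)/def2-TZVP, give or take 0.6 kcal/mol (how far the span above reaches from its median); that margin is on the change of level alone. Worked on this step, -31.2 kcal/mol less 5.9 kcal/mol makes -37.1 kcal/mol: the value at B3LYP-D3(BJ)/def2-TZVP, to the tenth.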